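`C[C:4]1=[C:1](c2ccoc2)[CH2:3][S:2](=O)(=O)[CH2:8]1`

A methyl group sits on C4 and a furan ring sits on C1, and these two carbons share the ring double bond of `C[C:4]1=[C:1](c2ccoc2)[CH2:3][S:2](=O)(=O)[CH2:8]1`. The furan is joined to C1 through a ring carbon that has no bond to the furan oxygen. The step as drawn is `C[C:4]1=[C:1](c2ccoc2)[CH2:3][S:2](=O)(=O)[CH2:8]1>>C[C:4]([C:1](c1ccoc1)=[CH2:3])=[CH2:8].O=[S:2]=O`. As drawn, from left to right, this step is a cheletropic loss of sulfur dioxide from a 3-sulfolene to a diene.

The reactant ring has five atoms, in the sequence S2, C3, C1, C4, C8. S2 carries two oxygens, each doubly bonded, and has ring bonds to C3 and C8. Both of these are methylene carbons, each bearing two hydrogens and no other substituent. C3 is attached to C1, the carbon with the furan, and C8 is attached to C4, the carbon with the methyl group. S2 has no bond to C1 or to C4. No bond of the furan ring or of the methyl group changes as drawn.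

Two bonds break, C3-S2 and C8-S2, and both of them lie at sulfur. The ring opens, and S2 departs with its two oxygens as the separate molecule `O=S=O`. C3-C1 rises to a double bond, C4-C8 rises to a double bond, and C1-C4 drops to a single bond. The diene `[CH2:8]=[C:4](C)[C:1](=[CH2:3])c1ccoc1` is an open chain whose new double bonds end in the terminal methylene carbons C3 and C8, with the furan on C1 and the methyl group on C4.

Counted from the reactant at its lowest located minimum: electronic energies, gas phase, geometries from B3LYP-D3(BJ)/def2-SVP throughout. Between B3LYP-D3(BJ)/def2-SVP and B3LYP-D3(BJ)/def2-TZVP this step's barrier moves by +5.3 kcal/mol: from 21.8 kcal/mol to 27.1 kcal/mol. That move has a median of +5.2 kcal/mol in its class (477 steps computed alike) and runs from +3.7 kcal/mol to +6.3 kcal/mol in eight of ten: this step lies inside that span. In eight of ten or more of these steps the class's median, added to the barrier at B3LYP-D3(BJ)/def2-SVP, gave the barrier at B3LYP-D3(BJ)/def2-TZVP to within 1.5 kcal/mol: on a next step of the class computed alike allow for that much. This step's own sum, 27.0 kcal/mol, misses its barrier at B3LYP-D3(BJ)/def2-TZVP by 0.1 kcal/mol: within the allowance. On the same geometries the more reliable ωB97M-V/def2-TZVP gives this step a barrier of 36.1 kcal/mol.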